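Start with what is drawn: `C[C:7]1=[C:9](C(F)(F)F)[CH2:6]C[CH2:3]1>>C[C:7]1=[CH:3]C[CH:6]=[C:9]1C(F)(F)F.[H][H]`. The ring holds five carbons. C7 carries a methyl group and C9 carries a trifluoromethyl group, and a double bond joins the two. C3 sits next to C7, C6 sits next to C9, and one unlabelled ring carbon links C3 and C6. H3 leaves from C3 and H6 leaves from C6, so H6-H3 forms while H6-C6 and C3-H3 break. C7-C3 and C6-C9 rise to double bonds, and C9-C7 drops to a single bond.

The step drawn here, read from left to right, is a loss of dihydrogen from a five-membered ring (a 1,4-elimination across the ring).

The forecaster reasoned that the electrons would run round a closed array of atoms. It expected a single transition state and no intermediate. The forecaster argued that two strong carbon-hydrogen bonds would have to break for one new bond. It thought the conjugation of the diene would give back too little to make the step easy. It guessed a figure for the barrier on that reasoning. The forecaster assumed that the trifluoromethyl group would pull electron density from C6. It reasoned that H6 would then be the more proton-like hydrogen. It expected H6-C6 to stretch ahead of the forming H6-H3. The forecaster judged that bond breaking and bond making would be balanced over the large cyclic array. It expected a central transition state.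

Now to the calculation. Unless something else is named, an energy here is an electronic energy at B3LYP-D3(BJ)/def2-SVP in the gas phase and a barrier is counted from the minimum at the reactant end of the path. Bond orders are Wiberg bond orders in the IAO basis.

How many stages does the path have? The blind forecast that the path would run in one stage holds: the path runs in one stage.

Where does the transition state lie? 41% of the stretch of the path in which the bonds change lies before the transition state. The three bonds to look at are H6-H3, H6-C6 and C3-H3: once 41% of the stretch of the path in which the bonds change lies behind, the electronic energy at B3LYP-D3(BJ)/def2-SVP in the gas phase has come to 61.4 kcal/mol above the minimum at the reactant end of the path; H6-H3 measures 0.99 Å (bond order 0.48), H6-C6 measures 1.56 Å (0.40), C3-H3 measures 1.57 Å (0.39). The blind forecast that the transition state would be central holds: early or late is judged here by the bond orders: on average the three forming and breaking bonds have come 55% of their way at the transition state (early under 40%, late over 60%), which makes it central; the place on the way, in per cent of the stretch, is a second measure.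

How high is the climb? A second energy calculation gives a barrier that comes to 64.9 kcal/mol above the minimum at the reactant end of the path, in electronic energy at ωB97M-V/def2-TZVP//B3LYP-D3(BJ)/def2-SVP in the gas phase. The path's own energies give a barrier that comes to 61.4 kcal/mol above the minimum at the reactant end of the path, in electronic energy at B3LYP-D3(BJ)/def2-SVP in the gas phase. The blind forecast of 60.0 kcal/mol for the barrier in electronic energy above the minimum at the reactant end of the path at B3LYP-D3(BJ)/def2-SVP in the gas phase came out 1.4 kcal/mol too low, which counts as a hit.

How do H6-C6 and C3-H3 compare along the path? Along the path C3-H3 and H6-C6 change together. At the transition state, C3-H3 and H6-C6 are about equally far along. H6-C6 is half changed at 37% of the stretch of the path in which the bonds change, and H6-H3 is half changed at 42% of that stretch. As for the sequence of H6-C6 and H6-H3, the blind forecast that H6-C6 would change before H6-H3 along the path has the numbers leaning in its favour: they put H6-C6 ahead, though not by enough on every measure for a firm call.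

Then the bond to watch is H6-H3: once 75% of the stretch of the path in which the bonds change lies behind, the electronic energy at B3LYP-D3(BJ)/def2-SVP in the gas phase has come to 51.2 kcal/mol above the minimum at the reactant end of the path; H6-H3 measures 0.78 Å (bond order 0.85), H6-C6 measures 1.92 Å (0.10), C3-H3 measures 1.92 Å (0.10). At 75% of that stretch the path is not yet at its end: the energy there lies 20.1 kcal/mol above the minimum at the product end of the path. The whole step carries a reaction energy that comes to 31.1 kcal/mol between the minima at the two ends of the path, in electronic energy at B3LYP-D3(BJ)/def2-SVP in the gas phase.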